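A: The forecaster's first thought on seeing `[H]/N=[C:7](\C[C:9](C)=[O:1])[NH:8]C` next to `[H]/N=C1\CC(C)(NC)O1` was that the methylamino group would have to swap places with the ketone oxygen in a single event.

B: Spell out the atoms for me.

A: In the reactant N8 sits on the amidine carbon C7, and one methylene carbon away is the ketone carbon C9 with its oxygen O1. In the product N8 is on C9, and O1 is bonded to C7. So N8-C7 breaks, N8-C9 forms and C7-O1 forms. The product holds a ring of four atoms: C7, the methylene carbon, C9 and O1.

B: And what did the forecaster make of the cost?

A: The forecaster reasoned that a ketone oxygen should be a poor nucleophile toward a carbon that already carries two nitrogens. It reasoned that cutting N8 away from C7 would cost the reactant its amidine conjugation. The forecaster pictured N8 and O1 each bridging the same two carbons, with orbital overlap that should be poor for both attacks. The barrier was therefore expected to be large.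

B: Where on the path did it put the saddle point?

A: The forecaster judged that the small ring and the new quaternary carbon should place the product above the reactant, so that the transition state would look like the product. It expected C7-O1 and N8-C7 both at intermediate lengths. The forming bond should be on the short side, in the forecaster's view, and the breaking bond was expected to be stretched to about the same extent.

B: Then to the optimised saddle point. What kind of stationary point is it, and what moves in it?

A: It has a single imaginary frequency of 480i cm-1, and the reacting atoms form a ring of four atoms. On the motion itself, of the stretching of the three forming and breaking bonds in the imaginary mode, N8-C7 makes up 48%, and of the stretching of the three forming and breaking bonds in the imaginary mode, C7-O1 makes up 47%.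

B: Start with the oxygen closing on C7. How long is that contact?

A: The geometry shows C7-O1 measuring 1.97 Å at the transition state, against C7-O1 measuring 1.37 Å at the product end of the path. The blind forecast of 1.85 Å for C7-O1 at the transition state was 0.12 Å too short, which counts as a hit.

B: And the bond that N8 is giving up?

A: It starts with N8-C7 measuring 1.38 Å at the reactant end of the path, and the saddle point has N8-C7 measuring 1.93 Å at the transition state. For this second distance, the forecast of 1.95 Å for N8-C7 was 0.02 Å too long, which counts as a hit.

B: The third bond had no length attached to it by the forecaster, but I would like it anyway.

A: The structure has N8-C9 measuring 1.53 Å.

B: Lengths are one view. How far have the bonds come in terms of bonding?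

A: A word on definitions: bond orders are Wiberg bond orders in the IAO basis and charges are IAO charges, at B3LYP-D3(BJ)/def2-SVP. With that, N8-C9 has covered 83% of the way to its product bond order at the transition state, and N8-C7 has covered 63% of the way to its product bond order. For the oxygen, C7-O1 has covered 35% of the way to its product bond order.

B: Does O1 carry charge while it waits for C7?

A: The oxygen goes from a charge of -0.39 e on O1 at the reactant end of the path to a charge of -0.61 e on O1 at the transition state.

B: And an overall figure for the three bonds?

A: On average the three forming and breaking bonds stand at 60% of their change in bond order. On the position of the saddle point along the path: the blind forecast that the transition state would be late holds: the transition state is late.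

B: That leaves the energies. State the convention before you give me anything.

A: Here energies are given in electronic energy at M06-2X/def2-TZVP//B3LYP-D3(BJ)/def2-SVP in the gas phase, unless something else is named, and a barrier is counted from the minimum at the reactant end of the path. The two minima are separated by a 14.9 kcal/mol reaction energy in electronic energy between the minima at the two ends of the path at M06-2X/def2-TZVP//B3LYP-D3(BJ)/def2-SVP in the gas phase.

B: And the climb to the four-atom ring?

A: The calculation finds a 77.6 kcal/mol barrier in electronic energy above the minimum at the reactant end of the path at M06-2X/def2-TZVP//B3LYP-D3(BJ)/def2-SVP in the gas phase. The blind forecast of 48.0 kcal/mol for the barrier in electronic energy above the minimum at the reactant end of the path at M06-2X/def2-TZVP//B3LYP-D3(BJ)/def2-SVP in the gas phase was 29.6 kcal/mol too low.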